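The ring of atoms in which the bonds change belongs to the saddle point of this reaction: `C=[C:5]1O[CH:6]=[C:7](C)[N:9]1N>>C=[C:5]1O[C@H:6]1/[C:7](C)=[N:9]/N`. Sorted by what happens to the bonds, this step stands with steps that start from one molecule, from two public data sets, recomputed at one level, in which likewise a carbon-carbon bond forms, a carbon-nitrogen bond breaks, a carbon-nitrogen single bond becomes a double bond and a carbon-carbon double bond becomes a single bond. Of a structure only the changing bonds, and which of them have an atom in common, decide on membership; 10 non-hydrogen atoms is the largest member's size. The reactant is a five-membered ring made up of C5, one oxygen, C6, C7 and N9. C5 stands between the ring oxygen and N9 and carries an exocyclic methylene group. C6 carries one hydrogen and is joined to C7 by the ring's double bond. C7 carries a methyl group, and N9 carries an amino group. At the saddle point the reacting atoms C5, C6, C7 and N9 form a ring of four atoms. The bond C5-C6 forms and N9-C5 breaks. N9-C7 rises to a double bond, and C7-C6 drops to a single bond. New in the product is a three-membered ring of C5, C6 and the oxygen, with the methylene group on C5. C6 now bears one hydrogen and an open chain, in which C7 bears the methyl group and a double bond to N9, and N9 bears the amino group. As drawn, C6 is now a stereocentre. In this class one molecule passes through the saddle point; its barriers here are measured from the minimum at the reactant end of the path, at B3LYP-D3(BJ)/def2-SVP, gas phase, on that level's own geometries and harmonic frequencies. The energy that vibrations keep at absolute zero, the zero-point energy, differs between starting point and saddle point: that difference is added to the electronic barrier. -2.8 kcal/mol: that is the correction of this step, whose barrier is 76.7 kcal/mol in electronic energy and 73.9 kcal/mol with zero-point energy. Among 194 steps of this class the correction runs from -3.1 kcal/mol to -1.6 kcal/mol in four cases of five, with -2.3 kcal/mol as its median; the step told here lies inside that range. To estimate a further step of this class, take 2.3 kcal/mol off its electronic barrier and expect to be within 0.8 kcal/mol, as for at least four in five counted steps. Here: 76.7 kcal/mol less 2.3 kcal/mol leaves 74.4 kcal/mol, against 73.9 kcal/mol computed: 0.5 kcal/mol apart, inside the margin.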